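Start with the groups on and next to the reacting atoms in `C[C:8](=O)[O:2]/[C:1](C)=[CH:9]\[C:5](C)=[N:3]\c1ccncc1>>C[C:8](=O)[N:3](c1ccncc1)/[C:5](C)=[CH:9]\[C:1](C)=[O:2]`. On the left, an acetyl group sits on O2: its carbonyl carbon C8 carries a methyl group and a doubly bonded oxygen, and a single bond ties C8 to O2. O2 is attached to C1, which carries a methyl group of its own and a double bond to C9. C9 bears one hydrogen and is joined by a single bond to C5. C5 carries another methyl group and a double bond to N3. Beyond C5, N3 holds a pyridine ring, attached through the ring carbon opposite the ring nitrogen. This molecule is an enol acetate at one end and an imine at the other, and the chain O2, C1, C9, C5, N3 links the two ends.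

The step drawn here, read from left to right, is a 1,5-shift of an acyl group from oxygen to nitrogen.

At C8, one bond forms and one breaks: N3-C8 is the new bond, and O2-C8 breaks. The acetyl group stays whole, with C8 keeping its methyl group and its carbonyl oxygen. Along the chain, four bonds change in the same step. C5-C9 rises to a double bond and C1-O2 rises to a double bond, while N3-C5 drops to a single bond and C9-C1 drops to a single bond. C9 keeps its one hydrogen, and the pyridine ring and the methyl groups stay on the atoms that carried them. The product is an amide at N3, which now bears the acetyl group, the pyridine ring and C5, and a methyl ketone at C1, where O2 is now a carbonyl oxygen.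

Both barriers count from the reactant at its lowest located minimum, at B3LYP-D3(BJ)/def2-SVP, with geometries and harmonic frequencies of that level, as an ideal gas at 298.15 K and 1 atm; in this class one molecule passes through the saddle point. From electronic to Gibbs free energy a barrier adds three changes: zero-point energy, thermal enthalpy, and entropy times minus the temperature. The barrier goes from 8.5 kcal/mol in electronic energy to 10.6 kcal/mol in free energy: by +2.1 kcal/mol. By itself the entropy term is +3.0 kcal/mol: on one molecule's way to the saddle point, translation and nearly all rotation stay as they were. Over 96 counted reactions of the class: a median of +2.0 kcal/mol, +1.2 kcal/mol to +2.5 kcal/mol for four in five; here it lies inside that range. What to try on a further reaction of the class: add 2.0 kcal/mol, allow a margin of 0.8 kcal/mol; at least four cases in five stayed inside that. Here: 8.5 kcal/mol plus 2.0 kcal/mol makes 10.5 kcal/mol, against 10.6 kcal/mol computed: 0.1 kcal/mol apart, inside the margin.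

How often such an estimate holds was counted on some computed cases of the class; for further cases it may hold less often.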